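`CN(C)[C:5]([O:8][CH2:1][C:3](F)=[CH2:2])=[S:9]`

What sits on the reacting atoms? C5 carries a dimethylamino group and is bonded to O8 and to S9, the sulfur drawn with a double bond. O8 is bound to the methylene carbon C1, and C1 to C3. C3 bears a fluorine and a double bond to the methylene end C2. The reaction as drawn is `CN(C)[C:5]([O:8][CH2:1][C:3](F)=[CH2:2])=[S:9]>>CN(C)[C:5](=[O:8])[S:9][CH2:2][C:3](F)=[CH2:1]`.

The step drawn here, read from left to right, is a concerted [3,3] rearrangement of an O-allylic thiono compound to the S-allylic thiolo compound.

Which bonds change? S9-C2 forms and O8-C1 breaks. C5-O8 rises to a double bond, and so does C1-C3. S9-C5 drops to a single bond, and C3-C2 does the same. At the transition state the reacting atoms form a ring of six atoms, in a chair.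

How high should the climb be? The forecaster reasoned that the dimethylamino group would push electron density into the thiocarbonyl. It thought this would make sulfur a good nucleophile toward C2 and, mistakenly, that it would weaken the carbon-oxygen bond that must break; such donation in fact makes the thiocarbamate a poorer leaving group. The forecaster expected the fluorine on C3 to change the barrier only a little.

And how far down should the step lead? The forecaster argued that the new carbonyl would be far stronger than the old thiocarbonyl. It reasoned that trading a carbon-oxygen single bond for a weaker carbon-sulfur single bond would fail to offset that gain.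

Now the energies. Unless something else is named, an energy here is an electronic energy at ωB97M-V/def2-TZVP on geometries from B3LYP-D3(BJ)/def2-SVP in the gas phase, and a barrier is counted from the reactant at its lowest located minimum. For the saddle point the calculation arrives at a barrier of 36.5 kcal/mol in electronic energy above the reactant at its lowest located minimum at ωB97M-V/def2-TZVP//B3LYP-D3(BJ)/def2-SVP in the gas phase. The blind forecast of 25.0 kcal/mol for the barrier in electronic energy above the reactant at its lowest located minimum at ωB97M-V/def2-TZVP//B3LYP-D3(BJ)/def2-SVP in the gas phase was 11.5 kcal/mol too low.

Which kind of energy is meant? Zero-point energy is the vibrational energy that a molecule keeps even at absolute zero. With that term the climb comes out as a barrier of 34.7 kcal/mol in electronic energy with zero-point energy above the reactant at its lowest located minimum at ωB97M-V/def2-TZVP//B3LYP-D3(BJ)/def2-SVP in the gas phase. Enthalpy brings a barrier of 34.4 kcal/mol in enthalpy above the reactant at its lowest located minimum at ωB97M-V/def2-TZVP//B3LYP-D3(BJ)/def2-SVP in the gas phase. The next kind stands at a barrier of 36.3 kcal/mol in free energy (harmonic, 1 atm) above the reactant at its lowest located minimum at ωB97M-V/def2-TZVP//B3LYP-D3(BJ)/def2-SVP in the gas phase. The Grimme treatment gives a barrier of 35.3 kcal/mol in free energy (low modes after Grimme, 1 atm) above the reactant at its lowest located minimum at ωB97M-V/def2-TZVP//B3LYP-D3(BJ)/def2-SVP in the gas phase. The other standard state gives a barrier of 36.3 kcal/mol in free energy (harmonic, 1 M) above the reactant at its lowest located minimum at ωB97M-V/def2-TZVP//B3LYP-D3(BJ)/def2-SVP in the gas phase, and beside it a barrier of 35.3 kcal/mol in free energy (low modes after Grimme, 1 M) above the reactant at its lowest located minimum at ωB97M-V/def2-TZVP//B3LYP-D3(BJ)/def2-SVP in the gas phase.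

From where is the climb counted? A second starting point gives a barrier of 36.5 kcal/mol in electronic energy above the minimum at the reactant end of the path at ωB97M-V/def2-TZVP//B3LYP-D3(BJ)/def2-SVP in the gas phase.

Where does the step lead? The path closes with a reaction energy of -13.7 kcal/mol in electronic energy between the minima at the two ends of the path at ωB97M-V/def2-TZVP//B3LYP-D3(BJ)/def2-SVP in the gas phase. Beside it stands a reaction energy of -12.5 kcal/mol in electronic energy between the minima at the two ends of the path at B3LYP-D3(BJ)/def2-SVP in the gas phase. The two sides come to a reaction energy of -13.7 kcal/mol in electronic energy between the separate, relaxed molecules of the two sides at ωB97M-V/def2-TZVP//B3LYP-D3(BJ)/def2-SVP in the gas phase. The blind forecast of -16.0 kcal/mol for the reaction energy in electronic energy between the separate, relaxed molecules of the two sides at ωB97M-V/def2-TZVP//B3LYP-D3(BJ)/def2-SVP in the gas phase was 2.3 kcal/mol too low.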